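Which bonds change in the step `CCC(=O)[N-:3][N+:9](C)=[CH2:8].C[C:5]#[C:2]CO>>CCC(=O)[N:3]1[N:9](C)[CH2:8][C:2](CO)=[C:5]1C`, and what stands at each atom that reacts?

The bonds to be made are C8-C2 and N3-C5; C8-N9 drops to a single bond, and C2-C5, a triple bond on the left, drops to a double bond. As drawn, from left to right, this step is a 1,3-dipolar cycloaddition of an azomethine imine to an alkyne.

The azomethine imine is neutral overall, with a formal plus charge on N9 and a formal minus charge on N3. N9 bears a methyl group and is double-bonded to C8, a methylene end with two hydrogens. N3 bears a propanoyl group through its carbonyl carbon. The alkyne is an open chain of four carbons: C5 bears a methyl group and C2 bears a hydroxymethyl group, and neither of these two carbons has a hydrogen.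

The product is one neutral molecule built on a five-membered ring of two nitrogens and three carbons, in the sequence N3, N9, C8, C2, C5. Both formal charges are gone. N3 has three neighbours, N9, C5 and the carbonyl carbon, and N9 has three, N3, C8 and its methyl carbon. C8 is a ring methylene between N9 and C2. C2 and C5 each have three neighbours, none of them hydrogen.

The energies are electronic, in the gas phase; a reaction energy is the difference between the separate, relaxed molecules of the two sides; both levels are run on one set of geometries, from B3LYP-D3(BJ)/def2-SVP. At B3LYP/def2-SVP this step's reaction energy is -55.7 kcal/mol; at B3LYP-D3(BJ)/def2-SVP it is -65.2 kcal/mol: the reaction energy shifts by -9.5 kcal/mol. For this class (137 counted steps), the median shift is -7.9 kcal/mol, with eight of ten between -9.4 kcal/mol and -6.8 kcal/mol; among those counted, this step lies under that span. With a further step of this class in hand, the class's rule gives its reaction energy at B3LYP-D3(BJ)/def2-SVP as the one at B3LYP/def2-SVP less 7.9 kcal/mol, usually to within 1.5 kcal/mol, that span's farthest reach from its median; that margin is on the change of level alone. Applied to this step, the rule turns -55.7 kcal/mol into -63.6 kcal/mol (less 7.9 kcal/mol); the calculation at B3LYP-D3(BJ)/def2-SVP has -65.2 kcal/mol, a gap of 1.6 kcal/mol, outside the margin.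

How often such an estimate holds was counted on some computed cases of the class; for further cases it may hold less often.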